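`COC(=O)[N-:1][N+:7](C)=[CH2:3].COB(OC)[C:4]#[CH:9]>>COB(OC)[C:4]1=[CH:9][N:1](C(=O)OC)[N:7](C)[CH2:3]1`

`COC(=O)[N-:1][N+:7](C)=[CH2:3].Fc1ccc([C:4]#[CH:9])cc1>>COC(=O)[N:1]1[N:7](C)[CH2:3][C:4](c2ccc(F)cc2)=[CH:9]1`

The two reactions shown share their class: either one, taken from left to right as drawn, is a 1,3-dipolar cycloaddition of an azomethine imine to an alkyne.

The dimethoxyboryl member and the 4-fluorophenyl member differ in one group, the group on C4. In the dimethoxyboryl member, C4 carries a boron atom with two methoxy groups; in the 4-fluorophenyl member, it carries a benzene ring with fluorine at the position opposite the point of attachment. The left-hand side of each reaction holds two molecules. One is common to the two members: an azomethine imine in which N1 bears a formal negative charge and a methoxycarbonyl group, N7 bears a formal positive charge and a methyl group, and C3 is a methylene end double-bonded to N7. The other is a terminal alkyne, with C4 triply bonded to C9. The right-hand side of each reaction holds one molecule, which contains a five-membered ring. The atoms of this ring run in the order C3, C4, C9, N1, N7. Two bonds form, C3-C4 and N1-C9. C3-N7 drops to a single bond, and C4-C9 drops to a double bond. The formal charges on N1 and N7 are gone. The changed group stands directly on C4, an atom whose bonds change: on the left-hand side C4 is an alkyne carbon, and on the right-hand side it is a ring carbon bonded to C3 and C9. The fluorine of the 4-fluorophenyl member stands further off, on the far side of the benzene ring.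

The level B3LYP-D3(BJ)/def2-SVP and electronic energy are common to the four reaction energies; a difference of 1.0 kcal/mol or less is too close to call; above that, the lower reaction energy is the more negative or less positive one; the structures of reactants and products were optimised once, in the gas phase, and both media use them; for both members the reaction energy is taken between the separate, relaxed molecules of the two sides, right-hand side less left-hand side.

In the gas phase the reaction energy of the dimethoxyboryl member is -62.9 kcal/mol and that of the 4-fluorophenyl member -69.4 kcal/mol; the 4-fluorophenyl member's reaction energy is the lower of the two, by 6.5 kcal/mol.

In a conductor-like polarizable continuum model of toluene, -59.6 kcal/mol is computed as the reaction energy of the dimethoxyboryl member, -66.5 kcal/mol as that of the 4-fluorophenyl member: a difference of 6.9 kcal/mol, and the 4-fluorophenyl member lies lower.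

Subtracting the dimethoxyboryl member's reaction energy from the 4-fluorophenyl member's gives the energy of a formal exchange: the 4-fluorophenyl member's reaction forwards, the dimethoxyboryl member's backwards.

On going from the gas phase to the conductor-like model of toluene the reaction energy of the dimethoxyboryl member shifts by +3.3 kcal/mol, the one of the 4-fluorophenyl member by +2.9 kcal/mol; the difference between the two changes by 0.4 kcal/mol, from -6.5 kcal/mol to -6.9 kcal/mol.

The count for this class covers 79 pairs built from 92 reactions: this change of medium shifts a reaction energy by 2.9 kcal/mol and the difference within a pair by 0.4 kcal/mol, median sizes; in eight pairs out of ten the difference changes by at most 1.0 kcal/mol; a lower member is named in the gas phase in 55 pairs; in the conductor-like model of toluene that member stays lower in 54, gives way in none, and the call is too close in 1; this pair is part of that count.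

If a further pair from the class is to be judged, the difference in the gas phase serves as the estimate in the conductor-like model of toluene, to within 1.0 kcal/mol eight times out of ten; of the 55 ranked pairs the ranking survives in 54; the 0.4 kcal/mol of a difference compares with 2.9 kcal/mol for a reaction energy on its own: at least double; the counts compare one setting with the other and give no verdict on the continuum model.

In this pair the difference changes by 0.4 kcal/mol, within the rule's 1.0 kcal/mol; the 4-fluorophenyl member stays the lower member, in the gas phase and in the conductor-like model of toluene.

How often such an estimate holds was counted on some computed cases of the class; for further cases it may hold less often.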